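I start from the drawing: `C1CC1[N+:9](=[CH2:1])[O-:6].CN(C)C(=O)[C:5]#[CH:7]>>CN(C)C(=O)[C:5]1=[CH:7][CH2:1][N:9](C2CC2)[O:6]1`. C1 is a bare methylene end bonded to N9. N9 carries the cyclopropyl group and O6. C5 carries the dimethylamide group. C7 is the terminal alkyne carbon and bears a hydrogen. Two bonds form: C1-C7 and O6-C5. The ring of the product holds five atoms. I commit to that.

As drawn, from left to right, this step is a 1,3-dipolar cycloaddition of a nitrone to an alkyne.

The forecaster reasoned that a nitrone with nothing on C1 should be open and fairly reactive. It thought the amide group left the alkyne electron-poor. From this one would expect a barrier below that of unactivated alkynes. The forecaster argued that two pi bonds would be traded for two sigma bonds. It expected alkyne additions to release more energy than alkene ones. It reasoned that the new double bond should stay conjugated with the amide.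

Now I need numbers, and I fix the terms first: unless something else is named, an energy here is an electronic energy at ωB97M-V/def2-TZVP on geometries from B3LYP-D3(BJ)/def2-SVP in the gas phase and a barrier is counted from the separated molecules.

How high is the saddle point? The calculation gives a barrier that comes to 8.4 kcal/mol in electronic energy above the separated molecules at ωB97M-V/def2-TZVP//B3LYP-D3(BJ)/def2-SVP in the gas phase. The blind forecast of 15.0 kcal/mol for the barrier in electronic energy above the separated molecules at ωB97M-V/def2-TZVP//B3LYP-D3(BJ)/def2-SVP in the gas phase proved 6.6 kcal/mol too high.

I stay at the same saddle point and change only the kind of energy. With zero-point energy I write down a barrier that comes to 9.5 kcal/mol in electronic energy with zero-point energy above the separated molecules at ωB97M-V/def2-TZVP//B3LYP-D3(BJ)/def2-SVP in the gas phase. Enthalpy is my next stop, with a barrier that comes to 9.1 kcal/mol in enthalpy above the separated molecules at ωB97M-V/def2-TZVP//B3LYP-D3(BJ)/def2-SVP in the gas phase. Free energy comes after that, and I note a barrier that comes to 22.1 kcal/mol in free energy (harmonic, 1 atm) above the separated molecules at ωB97M-V/def2-TZVP//B3LYP-D3(BJ)/def2-SVP in the gas phase.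

The low modes need a word. The treatment after Grimme gives each vibration an entropy between that of a harmonic oscillator and that of a free rotor, closer to the rotor the softer the vibration, while zero-point energy and enthalpy stay harmonic. That treatment brings a barrier that comes to 23.0 kcal/mol in free energy (low modes after Grimme, 1 atm) above the separated molecules at ωB97M-V/def2-TZVP//B3LYP-D3(BJ)/def2-SVP in the gas phase.

Now the standard state. Back with harmonic modes, I arrive at a barrier that comes to 20.2 kcal/mol in free energy (harmonic, 1 M) above the separated molecules at ωB97M-V/def2-TZVP//B3LYP-D3(BJ)/def2-SVP in the gas phase. With the Grimme treatment, the same standard state leaves a barrier that comes to 21.1 kcal/mol in free energy (low modes after Grimme, 1 M) above the separated molecules at ωB97M-V/def2-TZVP//B3LYP-D3(BJ)/def2-SVP in the gas phase.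

So far I have counted from the separated molecules. The other start is the complex of the two partners. From that complex I count a barrier that comes to 16.4 kcal/mol in electronic energy above the complex of the two partners at ωB97M-V/def2-TZVP//B3LYP-D3(BJ)/def2-SVP in the gas phase. The same start in free energy yields a barrier that comes to 18.2 kcal/mol in free energy (harmonic, 1 M) above the complex of the two partners at ωB97M-V/def2-TZVP//B3LYP-D3(BJ)/def2-SVP in the gas phase.

How far apart do the two zeros lie? Counted from the complex of the two partners the barrier in electronic energy at B3LYP-D3(BJ)/def2-SVP in the gas phase is 10.5 kcal/mol higher than counted from the separated molecules. One caution: in a basis of this size each partner borrows the other's basis functions once the two are close, which lowers the complex and the transition state by a few kcal/mol against the separated molecules (basis-set superposition).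

Where does the step lead? The path closes with a reaction energy that comes to -40.5 kcal/mol in electronic energy between the minima at the two ends of the path at ωB97M-V/def2-TZVP//B3LYP-D3(BJ)/def2-SVP in the gas phase. The same two ends also give a reaction energy that comes to -37.5 kcal/mol in electronic energy between the minima at the two ends of the path at B3LYP-D3(BJ)/def2-SVP in the gas phase. The separated sides give a reaction energy that comes to -51.5 kcal/mol in electronic energy between the separate, relaxed molecules of the two sides at ωB97M-V/def2-TZVP//B3LYP-D3(BJ)/def2-SVP in the gas phase. The blind forecast of -47.0 kcal/mol for the reaction energy in electronic energy between the separate, relaxed molecules of the two sides at ωB97M-V/def2-TZVP//B3LYP-D3(BJ)/def2-SVP in the gas phase proved 4.5 kcal/mol too high.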